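Student: Here is my step: `[N-:1]=[N+:9]=[O:8].CCOC(=O)C[C:6]#[CH:2]>>CCOC(=O)C[c:6]1[n:1][n:9][o:8][cH:2]1`. The step drawn here, read from left to right, is a 1,3-dipolar cycloaddition of nitrous oxide to an alkyne. Which bonds have to be made and broken here, and how high is the barrier?

Tutor: Two bonds have to be made, O8-C2 and N1-C6, and no bond breaks outright. Take each molecule in turn. Nitrous oxide, `[N-:1]=[N+:9]=[O:8]`, is a chain of three atoms, N1, N9 and O8, drawn with a double bond on each side of N9; N9 carries the positive formal charge and the end atom N1 the negative one. The alkyne, `[CH:2]#[C:6]CC(=O)OCC`, is terminal: C2 carries a hydrogen, and C6 carries a methylene group that leads to the ethyl ester. O8-N9 drops to a single bond, and C2-C6 drops from a triple to a double bond. What is new in the product is a five-membered ring closed through both new bonds: C2 now bears O8 and its hydrogen, and C6 bears N1 and the methylene group.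

Both barriers count from the separated molecules, at B3LYP-D3(BJ)/def2-SVP in the gas phase, with geometries and harmonic frequencies of that level; in this class two molecules meet at the saddle point. Vibrations keep half a quantum each even at absolute zero: the zero-point energy; its change on the way to the saddle point goes into the barrier. This step has an electronic barrier of 23.3 kcal/mol; with zero-point energy it stands at 24.1 kcal/mol: a correction of +0.8 kcal/mol. 119 steps of the class are counted: their median correction is +0.6 kcal/mol, and four of five run from +0.5 kcal/mol to +0.7 kcal/mol; this step's correction lies over that range. To estimate a further step of this class, add 0.6 kcal/mol to its electronic barrier and expect to be within 0.1 kcal/mol, as for at least four in five counted steps. The rule's answer for this step is 23.9 kcal/mol, the calculated barrier 24.1 kcal/mol; they part by 0.2 kcal/mol: outside the margin.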